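The forecaster could see the drawn structures, the bonds that change, the level and the medium; it could see no computed number of any kind. The step as drawn is `CC[C@@H]1[C@@H](C)[C@@H:1]2[N:4]=[N:9][C@H:3]1[CH:8]=[N:2]2>>CC[C@@H]1[C@@H](C)[CH:1]=[N:2][CH:8]=[CH:3]1.[N:9]#[N:4]`. The step drawn here, read from left to right, is a retro-Diels-Alder loss of dinitrogen from the bridged adduct of an azine and an alkene or allene.

On the left side, C1 and C3 are the bridgeheads of a bicyclic cage joined by three bridges. One bridge is the azo unit, N4 on C1 and N9 on C3, with a double bond between the two nitrogens. A second bridge is the imine unit, with N2 on C1 and C8 on C3, again joined by a double bond. The third bridge holds two saturated carbons: the one attached to C1 bears a methyl group, and the one attached to C3 bears an ethyl group. Each bridge has two atoms, so every ring of the cage has six members. On the right side stand dinitrogen and a six-membered ring with one nitrogen atom. Reading the two sides against each other, C3-N9 and N4-C1 break. N9-N4 rises to a triple bond, C1-N2 and C3-C8 each rise to a double bond, and N2-C8 drops to a single bond.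

The forecaster reasoned that the stability of free dinitrogen would make the step strongly exothermic. The forecaster inferred an early transition state from that release of energy. It pictured both breaking bonds flanked by pi systems that could stabilise developing radical character. Both elongations should then be similar, with slightly more stretching expected at N4-C1 because the imine nitrogen would assist directly. The forecaster judged that conjugation developing along the path would hold the barrier beneath that of a saturated cage. The forecaster concluded with a figure for the barrier and a figure for each breaking bond.

The geometry comes next. Take C3-N9 in the calculation: the optimised reactant has a C3-N9 distance of 1.51 Å at the reactant end of the path, and the saddle point has a C3-N9 distance of 1.88 Å at the transition state. The forecast of 1.95 Å for C3-N9 came out 0.07 Å too long, which counts as a hit. N4-C1 is the other bond to the azo bridge: the reactant has an N4-C1 distance of 1.50 Å at the reactant end of the path, and the saddle point has an N4-C1 distance of 1.79 Å at the transition state. The forecast of 2.02 Å for N4-C1 came out 0.23 Å too long. Set side by side, N4-C1 at the transition state, 1.79 Å, is shorter than C3-N9, 1.88 Å. The forecaster's guess of slightly more stretching at N4-C1 did not hold.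

The electronic structure of the saddle point can now be read bond by bond. The charges are IAO charges and the bond orders are of Wiberg's kind, in the IAO basis, at B3LYP-D3(BJ)/def2-SVP. The two breaking bonds appear as C3-N9 with a bond order of 0.54 at the transition state and N4-C1 with a bond order of 0.59. The departing nitrogen pair has N9-N4 with a bond order of 2.34. In the ring, the calculation has C3-C8 with a bond order of 1.27, C1-N2 with a bond order of 1.27 and N2-C8 with a bond order of 1.57.

The atoms of the breaking bonds carry charges as well. The azo nitrogen on C3 appears as N9 with a charge of -0.11 e at the reactant end of the path and as N9 with a charge of -0.07 e at the transition state. Its neighbour appears as N4 with a charge of -0.11 e at the reactant end of the path and as N4 with a charge of -0.07 e at the transition state. At one bridgehead, the computed structures have C3 with a charge of -0.09 e at the reactant end of the path and C3 with a charge of -0.11 e at the transition state. At the opposite bridgehead, they have C1 with a charge of 0.04 e at the reactant end of the path and C1 with a charge of 0.05 e at the transition state.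

How far have the two breaking bonds come? C3-N9 stands at 42% of its change in bond order, and N4-C1 stands at 37% of its change in bond order. At the transition state, C3-N9 and N4-C1 are about equally far along, with a synchronicity of 0.94 at the transition state. Along the path the bonds change in one stage. Over the pair, the two breaking bonds have made 40% of their change in bond order on average at the transition state. The blind forecast that the transition state would be early holds: this is an early transition state.

For the energies, unless the sentence names something else, read every energy as electronic energy at ωB97M-V/def2-TZVP on geometries from B3LYP-D3(BJ)/def2-SVP in the gas phase and every barrier as measured from the reactant at its lowest located minimum. The whole step comes to a reaction energy of -32.4 kcal/mol between the separate, relaxed molecules of the two sides, in electronic energy at ωB97M-V/def2-TZVP//B3LYP-D3(BJ)/def2-SVP in the gas phase. For the climb to the saddle point, on the geometries optimised at B3LYP-D3(BJ)/def2-SVP, the saddle point's and those of the minima on both sides, the barrier in electronic energy above the reactant at its lowest located minimum in the gas phase comes to 8.3 kcal/mol at B3LYP-D3(BJ)/def2-SVP, 8.1 kcal/mol at B3LYP-D3(BJ)/6-31G(d), 10.6 kcal/mol at M06-2X/6-311+G(d,p), 10.3 kcal/mol at M06-2X/def2-TZVP and 11.8 kcal/mol at ωB97M-V/def2-TZVP. The blind forecast of 22.0 kcal/mol for the barrier in electronic energy above the reactant at its lowest located minimum at ωB97M-V/def2-TZVP//B3LYP-D3(BJ)/def2-SVP in the gas phase came out 10.2 kcal/mol too high.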